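`C/[CH:3]=[CH:4]/[CH:6]=[CH2:9].C/[N:5]=[CH:7]/C1OCCO1`

One group separates the two reactions: the substituent on C7 of the imine. In `C/[N:5]=[CH:7]/C1OCCO1` C7 carries a 1,3-dioxolan-2-yl group, and in `C/N=C/c1ccncc1` it carries a 4-pyridyl group. The partner in both is the same diene, `C=C/C=C/C`, and for the 1,3-dioxolan-2-yl member the reaction as drawn is `C/[CH:3]=[CH:4]/[CH:6]=[CH2:9].C/[N:5]=[CH:7]/C1OCCO1>>C[C@H:3]1[CH:4]=[CH:6][CH2:9][C@H:7](C2OCCO2)[N:5]1C`.

Two bonds form, C9-C7 and C3-N5. C9 is the methylene end of the diene, C3 is the carbon bearing the methyl group, and a ring of six atoms closes. In that ring C6-C4 rises to a double bond and C3-C4, C6-C9 and C7-N5 drop to single bonds. The varied group sits directly on C7, an atom that gains a bond. What does this swap do to the barrier? How far has each new bond come at the transition state, and where does the step end?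

The barrier comes first. The level is ωB97M-V/def2-TZVP//B3LYP-D3(BJ)/def2-SVP in the gas phase, the energies are given in electronic energy and a barrier is counted from the separated molecules, unless something else is named. Going from the 1,3-dioxolan-2-yl member to the 4-pyridyl member raises the barrier in electronic energy above the separated molecules at ωB97M-V/def2-TZVP//B3LYP-D3(BJ)/def2-SVP in the gas phase by 1.2 kcal/mol, from 19.7 kcal/mol to 20.9 kcal/mol.

Where on the path do the two saddle points stand? For the bonds and atoms ahead, charges are IAO charges and bond orders are Wiberg bond orders in the IAO basis, at B3LYP-D3(BJ)/def2-SVP. The transition state is early in both members.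

The group stands on C7. The next bond to ask about is C9-C7, which joins that carbon to the diene. How far has it come? The share of its change in bond order that C9-C7 has made at the transition state of the 4-pyridyl member, 21%, is smaller than that at the transition state of the 1,3-dioxolan-2-yl member, 38%.

The other new bond runs from C3 to N5. How far has C3-N5 come? The share of its change in bond order that C3-N5 has made at the transition state of the 1,3-dioxolan-2-yl member, 39%, is smaller than that at the transition state of the 4-pyridyl member, 54%. Within each member the two bonds can then be set side by side: at the transition state of the 1,3-dioxolan-2-yl member, C3-N5 and C9-C7 are about equally far along, and at the transition state of the 4-pyridyl member, C3-N5 is further along than C9-C7.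

What charge sits on N5, the imine atom that takes up the bond to C3? The charge on N5 at the transition state of the 4-pyridyl member, -0.19 e, is more positive than that at the transition state of the 1,3-dioxolan-2-yl member, -0.28 e. For the carbon atoms of the new bonds, the two members are about the same in the charge on C9, the charge on C3 and the charge on C7, all at the transition state.

Where does the step end? The reaction energy in electronic energy between the separate, relaxed molecules of the two sides at ωB97M-V/def2-TZVP//B3LYP-D3(BJ)/def2-SVP in the gas phase for the 1,3-dioxolan-2-yl member, -34.2 kcal/mol, is lower than that for the 4-pyridyl member, -30.4 kcal/mol. A second pair of barriers comes from the method used for the geometries: the barrier in electronic energy above the separated molecules at B3LYP-D3(BJ)/def2-SVP in the gas phase for the 4-pyridyl member, 14.7 kcal/mol, is higher than that for the 1,3-dioxolan-2-yl member, 12.0 kcal/mol.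

Which way does the barrier go with the share of change in C3-N5 at the transition state?

In this pair the lower barrier in electronic energy above the separated molecules at ωB97M-V/def2-TZVP//B3LYP-D3(BJ)/def2-SVP in the gas phase goes with the smaller share of its change in bond order that C3-N5 has made at the transition state.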